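Start with what sits around the reacting atoms. In `CC(=O)[C:1]#[N+:2][S-:8]` an acetyl group hangs on C1, and C1 is triple-bonded to N2, which carries the formal plus charge and holds S8, the end atom with the formal minus charge. In `CO[C@H](C)[CH:9]=[O:7]` the aldehyde carbon C9 bears a hydrogen and is joined to a stereocentre carrying a methoxy group and a methyl group. The aldehyde oxygen, O7, is the other atom in play. The change as drawn is `CC(=O)[C:1]#[N+:2][S-:8].CO[C@H](C)[CH:9]=[O:7]>>CO[C@H](C)[C@H:9]1[C:1](C(C)=O)=[N:2][S:8][O:7]1`.

As drawn, from left to right, this step is a 1,3-dipolar cycloaddition of a nitrile sulfide to a carbonyl group. This way round is one of two ways in which these two partners could add; calculation alone does not settle which way such partners take in an experiment.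

Two bonds form, C1-C9 and S8-O7, while C1-N2 drops from a triple to a double bond and C9-O7 drops to a single bond. The product, `CO[C@H](C)[C@@H]1OSN=C1C(C)=O`, carries a five-membered ring, with the acetyl group still in place and the side chain with the methoxy group now hanging on that ring. How high is the pass between the two partners and that ring? A single saddle point can be quoted as several numbers, all correct, so which number belongs to which kind of energy?

We need a common yardstick: unless the sentence names something else, read every energy as electronic energy at ωB97M-V/def2-TZVP on geometries from B3LYP-D3(BJ)/def2-SVP in the gas phase and every barrier as measured from the separated molecules. On that footing the step has a barrier of 10.8 kcal/mol in electronic energy above the separated molecules at ωB97M-V/def2-TZVP//B3LYP-D3(BJ)/def2-SVP in the gas phase.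

Zero-point energy is the vibrational energy that a molecule keeps even at absolute zero. With that term included, the step shows a barrier of 12.3 kcal/mol in electronic energy with zero-point energy above the separated molecules at ωB97M-V/def2-TZVP//B3LYP-D3(BJ)/def2-SVP in the gas phase. Going from electronic energy to electronic energy with zero-point energy at B3LYP-D3(BJ)/def2-SVP in the gas phase raises the barrier, counted from the separated molecules, by 1.5 kcal/mol.

Enthalpy is the next stop, and here the step has a barrier of 11.4 kcal/mol in enthalpy above the separated molecules at ωB97M-V/def2-TZVP//B3LYP-D3(BJ)/def2-SVP in the gas phase. Going from electronic energy to enthalpy at B3LYP-D3(BJ)/def2-SVP in the gas phase moves the barrier, counted from the separated molecules, by 0.6 kcal/mol: the two values count as about the same.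

Now for the number a planner tends to reach for. Free energy brings a barrier of 26.8 kcal/mol in free energy (harmonic, 1 atm) above the separated molecules at ωB97M-V/def2-TZVP//B3LYP-D3(BJ)/def2-SVP in the gas phase. Going from electronic energy to free energy (harmonic, 1 atm) at B3LYP-D3(BJ)/def2-SVP in the gas phase raises the barrier, counted from the separated molecules, by 16.0 kcal/mol.

Next, change the treatment of the low modes, and the calculation gives a barrier of 26.8 kcal/mol in free energy (low modes after Grimme, 1 atm) above the separated molecules at ωB97M-V/def2-TZVP//B3LYP-D3(BJ)/def2-SVP in the gas phase.

The standard state is the remaining choice. Keeping the harmonic treatment and changing that choice gives a barrier of 24.9 kcal/mol in free energy (harmonic, 1 M) above the separated molecules at ωB97M-V/def2-TZVP//B3LYP-D3(BJ)/def2-SVP in the gas phase. With both changes in place, the step shows a barrier of 24.9 kcal/mol in free energy (low modes after Grimme, 1 M) above the separated molecules at ωB97M-V/def2-TZVP//B3LYP-D3(BJ)/def2-SVP in the gas phase. Going from electronic energy to free energy (low modes after Grimme, 1 M) at B3LYP-D3(BJ)/def2-SVP in the gas phase raises the barrier, counted from the separated molecules, by 14.1 kcal/mol.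

Where does the path end? The path has a -25.6 kcal/mol reaction energy in electronic energy between the minima at the two ends of the path at ωB97M-V/def2-TZVP//B3LYP-D3(BJ)/def2-SVP in the gas phase. It also has a -12.2 kcal/mol reaction energy in electronic energy between the minima at the two ends of the path at B3LYP-D3(BJ)/def2-SVP in the gas phase.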